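`[Au+:1]<-1(<-[P:6](C)(C)C)<-[C:3](#[C:2]1c1c([NH2:7])c(ccc1)-c1[n:5]nc(o1)-c1ccccc1N)C`

A: The oxadiazole ring, its aminophenyl group and the methyl group on C3 stay the same on both sides of the step.

B: Here is the whole step: `[Au+:1]<-1(<-[P:6](C)(C)C)<-[C:3](#[C:2]1c1c([NH2:7])c(ccc1)-c1[n:5]nc(o1)-c1ccccc1N)C>>[Au:1]([C:2]1=[C:3](C)[NH2+:7]c2c(-c3oc(n[n:5]3)-c3c(cccc3)N)cccc21)<-[P:6](C)(C)C`

A: The step is the attack of an ortho heteroatom on an aryl alkyne bound to gold.

B: What sits on the metal?

A: In the starting complex Au1 carries trimethylphosphine, along with the alkyne C2-C3 held side-on.

B: The origin of energies and structures is OrbMol v2, which is a neural network potential.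

A: By the drawing, C3-N7 forms while Au1-C3 breaks. After the step N7 sits in a five-membered ring fused to the benzene ring, with Au1 on C2.

B: The system is a cation with one charge, treated without a counterion.

A: The forecaster had the drawing, the kind of step, the method and a note on the starting form, and no number. The forecaster took the phosphine as a strong donor that left the cationic gold a soft, moderately electrophilic activator and drew Au1 toward C2, leaving C3, helped by its methyl group, as the electrophilic end. It saw the formation of the five-membered ring as constrained by the ortho arrangement, with some bending strain entering the barrier. It judged N7 an aniline-type nitrogen weakened by the electron-poor oxadiazole ring nearby, and it looked for a moderate barrier rather than a tiny one. It also reasoned that a hydrogen bond from H7 to N5 strengthened as N7 turned positive, helping both the saddle point and the form after the step. Moving charge from the metal onto an ammonium centre seemed poorly rewarded in the gas phase, and the gain from the new bonds seemed offset by the lost hold on the alkyne and the lost nitrogen conjugation, leaving the step only slightly downhill, with the hydrogen bond as the margin. It placed the saddle point moderately late in bond formation.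

B: Now the calculation. OrbMol v2 was fitted to ωB97M-V/def2-TZVPD; a small network taught at that level on like steps corrected the electronic energies.

A: Zero-point energy is left out of the electronic energies.

B: Counting starts at the starting minimum, with gas-phase electronic energy.

A: The step takes a climb of 15.5 kcal/mol to the saddle point.

B: One starting conformer stands behind the barrier.

A: The second minimum sits 10.6 kcal/mol below the first.

B: Now the verdicts: for the barrier the guess was 14.0 kcal/mol, 1.5 kcal/mol too low, and on end minus start the forecaster gave -3.0 kcal/mol, which is 7.6 kcal/mol too high.

A: What happens at the new bond?

B: C3-N7 is 2.31 Å in the transition state and 1.51 Å after the step, and on C3-N7 in the transition structure the forecaster gave 2.00 Å, which is 0.31 Å too short.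

A: And at the bond that breaks?

B: Au1-C3 goes from 2.28 Å before the step to 2.71 Å in the transition state and to 3.06 Å after the step, and the guess for Au1-C3 in the transition state, 2.70 Å, came out 0.01 Å too short.

A: What does the metal do at C2?

B: Au1-C2 is 2.32 Å before the step, 2.11 Å at the saddle and 2.07 Å after the step. The angle Au1-C2-C3 is 73° before the step, 104° in the transition state and 127° after the step.

A: And the alkyne carbons?

B: C2-C3 reads 1.26 Å in the transition structure, against 1.23 Å before the step and 1.34 Å after the step.

A: What about the contact from the nitrogen to the oxadiazole ring?

B: H7···N5 runs from 1.9 Å before the step to 2.0 Å in the transition state and to 2.5 Å after the step. By these distances, the forecaster's guess that this hydrogen bond would strengthen did not hold.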